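Notes to self, on one step only: `COc1cccc([C:3]2=[CH:7][CH2:4]O[CH2:8]2)c1>>COc1cccc(-[c:3]2[cH:7][cH:4]o[cH:8]2)c1.[H][H]`.

The forecaster thought of the aryl group on C3 as a spectator, and it reasoned that the meta methoxy group would have no meaningful reach to the reacting hydrogens. As drawn, from left to right, this step is a loss of dihydrogen from a five-membered ring (a 1,4-elimination across the ring).

Reading the drawing slowly, for later me. C3 carries the aryl ring and is double-bonded to C7. C4 and C8 are the two saturated ring carbons, each joined to the ring oxygen. H4 sits on C4 and H8 sits on C8. The H4-H8 bond forms, while H4-C4 and C8-H8 break. C4-C7 and C3-C8 gain double-bond character, and C7-C3 drops to a single bond.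

The forecaster judged that the barrier would sit close to that of the same ring without the aryl group. It reasoned that two strong carbon-hydrogen bonds would have to stretch before the weak contact between the hydrogens could pay anything back. The ring oxygen should hold C4 and C8 fairly close and keep the cyclic array compact. The new ring should ease the climb compared with a purely aliphatic case, and that help was thought to be limited. It guessed a single figure for the barrier from these points. The forecaster expected both carbon-hydrogen bonds to be clearly stretched at the saddle point. The forecaster pictured the H4-H8 distance as clearly bonding at the saddle point. The forecaster concluded that the transition state would be central, since breaking and making should be advanced to a like degree.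

Now the calculation, and the convention for everything below: energies are given in enthalpy at ωB97M-V/def2-TZVP//B3LYP-D3(BJ)/def2-SVP in the gas phase, unless something else is named, and a barrier is counted from the reactant at its lowest located minimum.

A quick check on the surroundings comes before the climb itself. With the polar medium, going from the gas phase to the SMD (solvation model based on density) continuum model of acetonitrile at B3LYP-D3(BJ)/def2-SVP, in electronic energy, moves the barrier, counted from the reactant at its lowest located minimum, by 0.3 kcal/mol, which counts as about the same. With the nonpolar one, going from the gas phase to the SMD (solvation model based on density) continuum model of toluene at B3LYP-D3(BJ)/def2-SVP, in electronic energy, moves the barrier, counted from the reactant at its lowest located minimum, by 0.4 kcal/mol, which counts as about the same.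

Across the functionals tried in the calculation, the barrier in enthalpy above the reactant at its lowest located minimum in the gas phase, always with the saddle point and the minima on both sides as optimised at B3LYP-D3(BJ)/def2-SVP, comes to 46.4 kcal/mol at B3LYP-D3(BJ)/def2-SVP, 45.4 kcal/mol at PBE0-D3(BJ)/def2-SVP, 46.2 kcal/mol at PBE0-D3(BJ)/def2-TZVP, 49.5 kcal/mol at ωB97X-D/def2-SVP and 49.0 kcal/mol at ωB97M-V/def2-TZVP. The blind forecast of 56.0 kcal/mol for the barrier in enthalpy above the reactant at its lowest located minimum at ωB97M-V/def2-TZVP//B3LYP-D3(BJ)/def2-SVP in the gas phase lies 7.0 kcal/mol over the calculated value. For the step as a whole, the two sides differ by an 8.8 kcal/mol reaction energy in enthalpy between the separate, relaxed molecules of the two sides at ωB97M-V/def2-TZVP//B3LYP-D3(BJ)/def2-SVP in the gas phase.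

On to the motion over the top. The optimised structure has a single imaginary frequency of 1589i cm-1. The path has a single stage. Within that mode, H4-H8 makes up 52% of the stretching of the three forming and breaking bonds in the imaginary mode. The two carbon-side shares are these: H4-C4 makes up 24% of the stretching of the three forming and breaking bonds in the imaginary mode, and C8-H8 makes up 24% of the stretching of the three forming and breaking bonds in the imaginary mode.

Geometry, one bond at a time, starting on the C8 side. The computed path opens with C8-H8 at 1.11 Å at the reactant end of the path. Next comes C8-H8 at 1.50 Å at the transition state, and the forecast of 1.50 Å for C8-H8 is exactly the calculated value and counts as a hit.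

The C4 side reads the same way, with H4-C4 at 1.11 Å at the reactant end of the path. Then the optimised structure has H4-C4 at 1.52 Å at the transition state. Setting the two carbon sides next to each other, H4-C4 at the transition state, 1.52 Å, and C8-H8, 1.50 Å, are about the same.

For the pair of hydrogens, the computed distance is H4-H8 at 1.06 Å at the transition state. The forecast of 1.02 Å for H4-H8 is 0.04 Å shorter than the calculated value and counts as a hit. Then comes H4-H8 at 0.76 Å at the product end of the path.

Electron counts next, and the definitions go here: by bond order is meant the Wiberg bond order in the IAO basis, by charge the IAO charge, at B3LYP-D3(BJ)/def2-SVP.

The carbon sides again, now by bonding: the bond order of H4-C4 at the transition state, 0.45, and that of C8-H8, 0.47, are about the same. The new bond between the hydrogens has a bond order of 0.42 for H4-H8 at the transition state. Inside the ring, the calculation puts a bond order of 1.26 for C4-C7, a bond order of 1.20 for C3-C8 and a bond order of 1.55 for C7-C3.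

Charges on the two hydrogens, each atom beside itself: the path has H4 with a charge of 0.12 e at the reactant end of the path, and then H4 with a charge of 0.00 e at the transition state. Its partner has H8 with a charge of 0.12 e at the reactant end of the path, and then H8 with a charge of 0.00 e at the transition state.

Timing of the carbon sides: along the path H4-C4 and C8-H8 change together, and H4-C4 and C8-H8 are about equally far along at the transition state.

Bond by bond, H4-C4 stands at 51% of its change in bond order at the transition state, and C8-H8 stands at 50% of its change in bond order. For the hydrogen pair, H4-H8 stands at 42% of its change in bond order. Over all three, on average the three forming and breaking bonds stand at 48% of their change in bond order.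

The blind forecast that the transition state would be central holds: the saddle point is central.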